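In `CC(=O)O[C:3]([CH:8]=[CH2:5])=[CH2:4].O=C[C:7](Br)=[CH2:9]>>CC(=O)O[C:3]1=[CH:8][CH2:5][C@:7](Br)(C=O)[CH2:9][CH2:4]1` the new bonds are C5-C7, which joins a methylene end of the diene to the alkene carbon that carries bromine, and C4-C9, which joins the other methylene end of the diene to the methylene end of the alkene; no bond breaks. The diene is an open chain of four carbons, in the order C4, C3, C8, C5. Its inner carbon C3 carries an acetoxy group through oxygen, and its other inner carbon, C8, carries a hydrogen. The alkene is a three-carbon aldehyde: C7 carries a bromine atom and a formyl group, and C9 is a bare methylene. On the diene C3-C4 drops to a single bond and C5-C8 drops to a single bond, while C8-C3 rises to a double bond; in the alkene C7-C9 drops to a single bond. The product holds a new ring of six carbons, with its one double bond at the acetoxy-bearing carbon, and C7 is now a ring carbon with bromine and formyl on it. The transition state is endo, with formyl as the reference group, and s-cis.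

As drawn, this reaction is a Diels-Alder reaction; a card (a summary in numbers, counted over reactions of one class) of that class is counted over 42 such reactions that we have computed ourselves; without exception they pair a 2-substituted open-chain diene with a 1,1-disubstituted alkene; of each the card counts the path that puts the dienophile's carbonyl, cyano or nitro group endo (under the diene, towards its two inner carbons) and places the carbon that bears it 1,4 to the diene's substituted carbon on the new ring. Measured from the separated molecules, every barrier here is an electronic energy at ωB97M-V/def2-TZVP//B3LYP-D3(BJ)/def2-SVP in the gas phase. The card's barriers: median 16.1 kcal/mol; eight in ten from 12.9 kcal/mol to 18.7 kcal/mol. Tried on its own members, each left out in turn, the median of the others misses the calculated barrier by 1.8 kcal/mol on the mean; 60% of these estimates lie within two kcal/mol. Made without this reaction, the estimate is 16.2 kcal/mol. This reaction's barrier from the calculation itself is 13.6 kcal/mol. Of the card's barriers eight in ten fill a range, and this one lies inside it. The estimate is 2.6 kcal/mol too high; this miss is larger than the card's mean error, 1.8 kcal/mol. At the saddle point, in eight of ten of the card's reactions C5-C7 measures between 2.52 Å and 2.87 Å; the card's estimate is 2.69 Å, the calculated length 2.97 Å; in eight of ten of the card's reactions C4-C9 measures between 1.97 Å and 2.08 Å; the card's estimate is 2.02 Å, the calculated length 1.97 Å. Which of the two forming bonds is the longer, the estimate has right: C5-C7.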